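`C/[CH:2]=[CH:4]/C(=[OH+])/[CH:1]=[CH:3]/Cl`

Let me take the bonds one at a time. One bond has to be made: C2-C3. No bond has to break. C2-C4 drops to a single bond, and C1-C3 drops to a single bond. The reaction as drawn is `C/[CH:2]=[CH:4]/C(=[OH+])/[CH:1]=[CH:3]/Cl>>C[C@@H:2]1[CH+:4]C(O)=[CH:1][C@H:3]1Cl`. The step drawn here, read from left to right, is a Nazarov cyclisation.

I read the left side now. A chain runs from the methyl group through C2 and C4 to the oxygen-bearing carbon, and on through C1 to C3. C2 bears the methyl group. C3 bears the chlorine. C2 and C4 share a double bond, and so do C1 and C3. The oxygen-bearing carbon has a double bond to oxygen. That oxygen carries a proton and the formal positive charge.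

Now the right side. C2 and C3 are joined. Each of them carries one hydrogen and keeps its substituent. The product holds a five-membered ring. I walk round it: C2, C4, the oxygen-bearing carbon, C1, C3, and back to C2. The oxygen is now a neutral hydroxyl group. Its carbon shares a double bond with C1. C4 holds the formal positive charge on this side.

I fix my terms now, ahead of any number. The level is B3LYP-D3(BJ)/def2-SVP in the gas phase and the energies are given in electronic energy, unless something else is named; a barrier is counted from the minimum at the reactant end of the path. By bond order is meant the Wiberg bond order in the IAO basis, by charge the IAO charge.

I keep my eye on C2-C3, the bond that has to form. How long is C2-C3 on the climb, and where does the energy stand? 3% into the stretch of the path in which the bonds change, the electronic energy at B3LYP-D3(BJ)/def2-SVP in the gas phase stands at 9.0 kcal/mol above the minimum at the reactant end of the path; C2-C3 is 2.64 Å long (bond order 0.08).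

Where does the transition state lie? The transition state comes at 69% of the stretch of the path in which the bonds change. How far has the bond change come there? Judged by how far the bond change has come at the transition state, 52% (under 40% early, over 60% late), the transition state is central; the per cent of the stretch says where it lies on the way, which is another measure.

How high is that saddle point? The calculation gives a 23.1 kcal/mol barrier in electronic energy above the minimum at the reactant end of the path at B3LYP-D3(BJ)/def2-SVP in the gas phase. Beside it, the climb comes out as a 21.3 kcal/mol barrier in electronic energy above the minimum at the reactant end of the path at ωB97M-V/def2-TZVP//B3LYP-D3(BJ)/def2-SVP in the gas phase.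

Along the path the bonds change in one stage. At what point does C2-C3 reach the middle of its change? C2-C3 reaches half of its change at 69% of the stretch of the path in which the bonds change.

I take one more look at C2-C3, on the other side of the saddle point. 99% into the stretch of the path in which the bonds change, the electronic energy at B3LYP-D3(BJ)/def2-SVP in the gas phase stands at 15.6 kcal/mol above the minimum at the reactant end of the path; C2-C3 is 1.58 Å long (bond order 0.90). The step carries a 13.8 kcal/mol reaction energy in electronic energy between the minima at the two ends of the path at B3LYP-D3(BJ)/def2-SVP in the gas phase.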